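How much of the rebuilding has been done when this pair of molecules reaches the top of its barrier?

The reaction as drawn is `OC[c:6]1nc[cH:4][n:3][n:8]1.FC(F)(F)c1ccc([C:1]#[CH:5])cc1>>OC[c:6]1nc[cH:4][c:1](-c2ccc(C(F)(F)F)cc2)[cH:5]1.[N:3]#[N:8]`. As drawn, from left to right, this step is a Diels-Alder reaction of a triazine or pyridazine with an alkyne in which dinitrogen leaves in the same kinetic step. From the saddle point the path followed at this level leads down to the aromatic ring and dinitrogen; at the bicyclic adduct's geometry, far below the saddle point, it crosses a nearly flat shelf, falling only a little, without stopping at a minimum: on this path cycloaddition and loss of dinitrogen are one step.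

Of the two reacting molecules, partner A is `OC[c:6]1nc[cH:4][n:3][n:8]1`, which bears N3, C4, C6 and N8, and partner B is `[CH:5]#[C:1]c1ccc(C(F)(F)F)cc1`, which bears C1 and C5. The ring of partner A is six-membered and holds three nitrogens. N3 and N8 are bonded to each other. C6 carries the hydroxymethyl group and is bonded to N8, while C4 carries a hydrogen and is bonded to N3. In partner B, a triple bond joins C1 and C5. C1 carries a phenyl ring with a trifluoromethyl group, and C5 is the terminal carbon with its hydrogen. Comparing the two sides of the drawing, C6-C5 and C4-C1 form, and C6-N8 and N3-C4 break. N3 and N8 leave as dinitrogen, and a new six-membered ring closes through C1 and C5.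

How long are these four bonds at the saddle point? The optimised structure has 2.02 Å for C6-C5 and 2.30 Å for C4-C1 and 1.39 Å for C6-N8 and 1.37 Å for N3-C4 at the transition state. The ring of partner A has C6-N8 measuring 1.33 Å at the reactant end of the path and N3-C4 measuring 1.33 Å.

Lengths are one measure of change, and bond orders are another. By bond order is meant the Wiberg bond order in the IAO basis, by charge the IAO charge, at B3LYP-D3(BJ)/def2-SVP.

How far has each of the four bonds come? C6-C5 stands at 30% of its change in bond order at the transition state, and C4-C1 stands at 20% of its change in bond order. Of the two bonds in the ring, C6-N8 stands at 18% of its change in bond order, and N3-C4 stands at 14% of its change in bond order.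

Where, then, does this saddle point lie between the two ends of the path? The four forming and breaking bonds have made 21% of their change in bond order on average, and this is an early transition state.

How do the changes line up along the path? Along the path C6-C5 changes before C6-N8, and along the path C4-C1 changes before N3-C4. In the ring, along the path C6-N8 and N3-C4 change together.

Which partner gives electrons on the way up? Partner B has given up 0.06 e of charge at the transition state, and partner A has taken up 0.06 e of charge at the transition state. On the orbital side, the gap from the HOMO of partner B to the LUMO of partner A at B3LYP-D3(BJ)/def2-SVP, 4.5 eV, is smaller than the gap from the HOMO of partner A to the LUMO of partner B at B3LYP-D3(BJ)/def2-SVP, 5.2 eV.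

The energies come next. The setting, unless another is named: electronic energy, B3LYP-D3(BJ)/def2-TZVP//B3LYP-D3(BJ)/def2-SVP, the gas phase, with a barrier measured from the separated molecules.

What does it cost to bend each partner into its shape at the saddle point? The electronic distortion energy of partner B at B3LYP-D3(BJ)/def2-SVP in the gas phase, 12.3 kcal/mol, is smaller than that of partner A, 23.8 kcal/mol. Beside these costs stands an electronic interaction energy of -18.6 kcal/mol between the two distorted partners at the transition state at B3LYP-D3(BJ)/def2-SVP in the gas phase.

How high is the barrier? The calculation gives a barrier of 21.3 kcal/mol in electronic energy above the separated molecules at B3LYP-D3(BJ)/def2-TZVP//B3LYP-D3(BJ)/def2-SVP in the gas phase.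

And where does the step end? It ends with a -97.5 kcal/mol reaction energy in electronic energy between the separate, relaxed molecules of the two sides at B3LYP-D3(BJ)/def2-TZVP//B3LYP-D3(BJ)/def2-SVP in the gas phase.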